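The reaction `O=C(C1CC1)[CH:1]=[CH2:8].C[C:9](=[O:2])[O:5][OH:6]>>O=C(C1CC1)[C@H:1]1[CH2:8][O:6]1.C[C:9]([OH:2])=[O:5]` joins the vinyl ketone `[CH2:8]=[CH:1]C(=O)C1CC1` and the peracid `C[C:9](=[O:2])[O:5][OH:6]`. In the ketone, C1 carries the carbonyl group, whose other side bears a three-membered carbon ring, while C8 is the unsubstituted methylene end of the double bond. In the peracid, O6 is the outer peroxide oxygen, bonded to H6 and to O5. O5 is attached to the acyl carbon C9, and C9 also carries the carbonyl oxygen O2 and a methyl group. The products are the epoxide `O=C(C1CC1)[C@H:1]1[CH2:8][O:6]1` and the acid `C[C:9](=[O:5])[OH:2]`. Read off the drawings, the new bonds are C8-O6, C1-O6 and H6-O2; the bonds that are lost are O6-H6 and O6-O5. The oxygen O6 thus ends up in a three-membered ring with both alkene carbons, and H6 ends up on O2. In the calculated transition state, the ketone's carbonyl group is s-trans to the reacting double bond.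

What would one expect from the structures alone? The forecaster reasoned that oxygen transfer from a peracid is an electrophilic event, so that an acyl group on the double bond should make the alkene a reluctant partner and raise the barrier. It thought that the small ring on the ketone would not compensate for this. The forecaster judged the transfer of the hydrogen inside the peracid to be cheap, and it reasoned that the peracid should be a fairly active oxidant. On the sequence, the forecaster argued that the peroxide bond is the weakest one present and should stretch before the bond from O6 to the carbonyl-bearing carbon closes. The forecaster assumed that the hydrogen shift and the ring closure would be completed beyond the saddle, and it concluded that the transition state should be central. The forecaster pictured the whole event as passing over one saddle in a single stage.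

Two conventions are needed for what comes next. For energies, unless something else is named, an energy here is an electronic energy at B3LYP-D3(BJ)/def2-SVP in the gas phase, and a barrier is counted from the complex of the two partners. For the electronic structure, the charges are IAO charges and the bond orders are of Wiberg's kind, in the IAO basis.

Where does the top of the path lie, and how do the five bonds around O6 stand there? In the calculation, 43% into the stretch of the path in which the bonds change, the electronic energy at B3LYP-D3(BJ)/def2-SVP in the gas phase stands at 22.8 kcal/mol above the complex of the two partners; C8-O6 is 1.88 Å long (bond order 0.43), C1-O6 is 2.19 Å long (0.26), H6-O2 is 1.58 Å long (0.18), O6-H6 is 1.02 Å long (0.68), O6-O5 is 1.83 Å long (0.52). This point is the saddle itself: the transition state lies at 43% of the stretch of the path in which the bonds change. The climb to it is a barrier in electronic energy above the complex of the two partners at B3LYP-D3(BJ)/def2-SVP in the gas phase that comes to 22.8 kcal/mol. A single-point energy on the same geometries yields a barrier in electronic energy above the complex of the two partners at ωB97M-V/def2-TZVP//B3LYP-D3(BJ)/def2-SVP in the gas phase that comes to 32.3 kcal/mol. With regard to the height, the blind forecast of 20.0 kcal/mol for the barrier in electronic energy above the complex of the two partners at B3LYP-D3(BJ)/def2-SVP in the gas phase came out 2.8 kcal/mol too low. The blind forecast that the transition state would be central does not hold: judged by how far the bond changes have come, the transition state is early.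

Beyond the saddle the atoms to watch are H6, between O6 and O2, and C1, the second carbon that O6 has to reach. Further toward the product end, 78% into the stretch of the path in which the bonds change, the electronic energy at B3LYP-D3(BJ)/def2-SVP in the gas phase stands at 7.6 kcal/mol above the complex of the two partners; C8-O6 is 1.53 Å long (bond order 0.84), C1-O6 is 1.93 Å long (0.56), H6-O2 is 1.34 Å long (0.39), O6-H6 is 1.19 Å long (0.47), O6-O5 is 2.13 Å long (0.16). For the hydrogen, the computed path shows that along the path H6-O2 and O6-H6 change together, and along the path O6-O5 changes before H6-O2. For the two carbon-oxygen bonds, along the path C1-O6 lags behind C8-O6.

Two questions remain, one on the sequence of the peroxide bond and the slower ring bond, one on the form of the profile. As to the sequence, the blind forecast that O6-O5 would change before C1-O6 along the path holds: along the path O6-O5 changes before C1-O6. On the number of stages, the forecast that the path would run in one stage holds: the path has a single stage.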